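`CO[B:4](OC)[CH2:7]/[CH:8]=[CH:3]/C.C[CH:1]=[O:5]`

Let us put the bonds on the board. C3-C1 forms and B4-O5 forms, while C7-B4 breaks. That is all the making and breaking there is when the crotyl boronate `CO[B:4](OC)[CH2:7]/[CH:8]=[CH:3]/C` meets the aldehyde `C[CH:1]=[O:5]` and gives `CO[B:4](OC)[O:5][C@@H:1](C)[C@@H:3](C)[CH:8]=[CH2:7]`.

Now we follow the drawn structures around. B4 sits on the methylene C7, and C7 is joined to C8. The C3-C8 bond drops to a single bond. The C8-C7 bond rises to a double bond. On the aldehyde side the O5-C1 bond drops to a single bond, and O5 ends up on boron. Boron keeps its two methoxy groups throughout, and C1 and C3, each bearing a methyl group, become the two stereocentres of the product.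

At the saddle point the reacting atoms C1, C3, C8, C7, B4 and O5 form a ring of six atoms, and the optimised structure has it as a boat. We found that geometry, and the minima on both sides of it, at B3LYP-D3(BJ)/def2-SVP; every other level we discuss is a single point on those geometries.

So what is open? How high is the barrier of this step, and by how much does that number differ when we quote it at another of our levels?

Before any energy goes on the board we fix our convention: unless something else is named, an energy here is an electronic energy at B3LYP-D3(BJ)/def2-SVP in the gas phase, and a barrier is counted from the separated molecules.

We take the shifts before the barriers themselves, one level after the other. For the M06-2X single points, going from B3LYP-D3(BJ)/def2-SVP to M06-2X/def2-TZVP//B3LYP-D3(BJ)/def2-SVP, in electronic energy in the gas phase, raises the barrier, counted from the separated molecules, by 4.1 kcal/mol. For the other set of single points, going from B3LYP-D3(BJ)/def2-SVP to ωB97M-V/def2-TZVP//B3LYP-D3(BJ)/def2-SVP, in electronic energy in the gas phase, raises the barrier, counted from the separated molecules, by 6.9 kcal/mol.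

Now we write the barriers underneath, in the same order of levels: with the saddle point and the minima on both sides kept as optimised at B3LYP-D3(BJ)/def2-SVP, the barrier in electronic energy above the separated molecules in the gas phase comes to 5.3 kcal/mol at B3LYP-D3(BJ)/def2-SVP, 9.3 kcal/mol at M06-2X/def2-TZVP and 12.1 kcal/mol at ωB97M-V/def2-TZVP.

The reaction energies get a line of their own. At the geometry's own level we have a reaction energy in electronic energy between the separate, relaxed molecules of the two sides at B3LYP-D3(BJ)/def2-SVP in the gas phase that comes to -43.0 kcal/mol. Next to it we write a reaction energy in electronic energy between the separate, relaxed molecules of the two sides at M06-2X/def2-TZVP//B3LYP-D3(BJ)/def2-SVP in the gas phase that comes to -44.5 kcal/mol. The third entry is a reaction energy in electronic energy between the separate, relaxed molecules of the two sides at ωB97M-V/def2-TZVP//B3LYP-D3(BJ)/def2-SVP in the gas phase that comes to -42.0 kcal/mol.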